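The question: how high is the barrier for the step that joins the oxygen on nitrogen to the terminal vinyl carbon, and how far does that number differ from level to level on one set of structures?

In `[CH2:7]=[CH:9][C@H:3](CC(C)C)[N+:5](C)(C)[O-:8]`, C3 carries a hydrogen, an isobutyl group, a vinyl group made of C9 and C7, and N5. N5 bears two methyl groups and O8, with a formal positive charge on N5 and a formal negative charge on O8. The drawn chain O8, N5, C3, C9, C7 therefore has the anionic oxygen at one end and the terminal alkene carbon at the other. To reach `CC(C)C/[CH:3]=[CH:9]\[CH2:7][O:8][N:5](C)C`, C7-O8 forms and C3-N5 breaks in the same step, while C9-C3 rises to a double bond and C7-C9 drops to a single bond. The formal charges are gone in the product, and the oxygen stays bonded to nitrogen.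

Two things are open. How high is the barrier, and what is the energy of the product relative to the reactant? And how large is the shift at each other level?

The saddle point and the minima on both sides were optimised at B3LYP-D3(BJ)/def2-SVP in gas phase, and each other level is a single point on those structures. Unless something else is named, an energy here is an electronic energy at B3LYP-D3(BJ)/def2-SVP in the gas phase, and a barrier is counted from the reactant at its lowest located minimum. For this step the calculation finds a 13.2 kcal/mol barrier in electronic energy above the reactant at its lowest located minimum at B3LYP-D3(BJ)/def2-SVP in the gas phase. Between the two sides stands a reaction energy in electronic energy between the separate, relaxed molecules of the two sides at B3LYP-D3(BJ)/def2-SVP in the gas phase that comes to -16.3 kcal/mol.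

Now take the dispersion term away. The step then carries a 13.4 kcal/mol barrier in electronic energy above the reactant at its lowest located minimum at B3LYP/def2-SVP//B3LYP-D3(BJ)/def2-SVP in the gas phase. The two sides show a reaction energy in electronic energy between the separate, relaxed molecules of the two sides at B3LYP/def2-SVP//B3LYP-D3(BJ)/def2-SVP in the gas phase that comes to -19.8 kcal/mol. At B3LYP-D3(BJ)/def2-SVP, in electronic energy, the D3(BJ) dispersion term moves the barrier, counted from the reactant at its lowest located minimum, by 0.2 kcal/mol, which counts as about the same.

Next come two levels with one functional and different basis sets. The step carries a 25.2 kcal/mol barrier in electronic energy above the reactant at its lowest located minimum at M06-2X/6-311+G(d,p)//B3LYP-D3(BJ)/def2-SVP in the gas phase. Its two sides show a reaction energy in electronic energy between the separate, relaxed molecules of the two sides at M06-2X/6-311+G(d,p)//B3LYP-D3(BJ)/def2-SVP in the gas phase that comes to -11.7 kcal/mol. In electronic energy in the gas phase, the change from B3LYP-D3(BJ)/def2-SVP to M06-2X/6-311+G(d,p)//B3LYP-D3(BJ)/def2-SVP raises the barrier, counted from the reactant at its lowest located minimum, by 12.0 kcal/mol. With the other basis set, the step carries a 25.6 kcal/mol barrier in electronic energy above the reactant at its lowest located minimum at M06-2X/def2-TZVP//B3LYP-D3(BJ)/def2-SVP in the gas phase. Its two sides show a reaction energy in electronic energy between the separate, relaxed molecules of the two sides at M06-2X/def2-TZVP//B3LYP-D3(BJ)/def2-SVP in the gas phase that comes to -11.9 kcal/mol. In electronic energy in the gas phase, the change from B3LYP-D3(BJ)/def2-SVP to M06-2X/def2-TZVP//B3LYP-D3(BJ)/def2-SVP raises the barrier, counted from the reactant at its lowest located minimum, by 12.4 kcal/mol.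

Two levels remain. One result is a 19.4 kcal/mol barrier in electronic energy above the reactant at its lowest located minimum at PBE0-D3(BJ)/def2-TZVP//B3LYP-D3(BJ)/def2-SVP in the gas phase. Beside it stands a reaction energy in electronic energy between the separate, relaxed molecules of the two sides at PBE0-D3(BJ)/def2-TZVP//B3LYP-D3(BJ)/def2-SVP in the gas phase that comes to -11.9 kcal/mol. In electronic energy in the gas phase, the change from B3LYP-D3(BJ)/def2-SVP to PBE0-D3(BJ)/def2-TZVP//B3LYP-D3(BJ)/def2-SVP raises the barrier, counted from the reactant at its lowest located minimum, by 6.1 kcal/mol. The last level brings a 22.7 kcal/mol barrier in electronic energy above the reactant at its lowest located minimum at ωB97X-D/def2-TZVP//B3LYP-D3(BJ)/def2-SVP in the gas phase. Its two sides show a reaction energy in electronic energy between the separate, relaxed molecules of the two sides at ωB97X-D/def2-TZVP//B3LYP-D3(BJ)/def2-SVP in the gas phase that comes to -12.6 kcal/mol. In electronic energy in the gas phase, the change from B3LYP-D3(BJ)/def2-SVP to ωB97X-D/def2-TZVP//B3LYP-D3(BJ)/def2-SVP raises the barrier, counted from the reactant at its lowest located minimum, by 9.4 kcal/mol.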